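`Fc1cc(F)cc([S@@:3]([S:8][CH3:1])=[O:2])c1>>[CH2:1]=[S:8].Fc1cc(F)cc([S:3][OH:2])c1`

`Brc1ccc([S@:3]([S:8][CH3:1])=[O:2])cc1>>[CH2:1]=[S:8].Brc1ccc([S:3][OH:2])cc1`

One class holds both reactions shown: taken from left to right as drawn, either one is a syn elimination of a thiosulfinate over five centres, giving a thiocarbonyl compound and a sulfenic acid.

The 3,5-difluorophenyl member and the 4-bromophenyl member share their reacting atoms: on the left-hand side of each stands one thiosulfinate, in which C1 is a methyl carbon carrying H1, C1 is bonded to S8, S8 to S3, and S3 carries O2 and an aryl ring. On the right-hand side of each stand two molecules. One is the thiocarbonyl compound, made up of C1, its two remaining hydrogens and S8. The other is the sulfenic acid, in which S3 carries the aryl ring and O2, and O2 carries the former H1. The right-hand side has a new bond, H1-O2. The bonds H1-C1 and S8-S3 are gone. C1-S8 rises to a double bond, and the sulfur-oxygen bond drawn double on the left-hand side is drawn single on the right-hand side. The one group changed is the aryl ring. On each side of both reactions it sits directly on S3, an atom whose bonds change. In the 3,5-difluorophenyl member the fluorine atoms stand on the two ring positions meta to the carbon bonded to S3; in the 4-bromophenyl member the bromine atom stands para to that carbon.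

Lower means further towards the negative; at 1.0 kcal/mol or less apart, two reaction energies are too close to call; either member's reaction energy is a difference between the separate, relaxed molecules of the two sides: right-hand side less left-hand side; only the medium changes; the reaction energies stay electronic and at B3LYP-D3(BJ)/def2-SVP; the structures of reactants and products were optimised once, in the gas phase, and both media use them. Taken in the gas phase, the reaction energy is 19.7 kcal/mol in the 3,5-difluorophenyl member's case and 20.7 kcal/mol in the 4-bromophenyl member's, 1.0 kcal/mol from each other: no lower member is named. In a conductor-like polarizable continuum model of toluene, 18.4 kcal/mol is computed as the reaction energy of the 3,5-difluorophenyl member, 19.5 kcal/mol as that of the 4-bromophenyl member, so that the 3,5-difluorophenyl member lies 1.1 kcal/mol lower. The 4-bromophenyl member's reaction energy less the 3,5-difluorophenyl member's equals the energy of an exchange on paper, in which the 4-bromophenyl member's reaction runs forwards and the 3,5-difluorophenyl member's backwards. Between the gas phase and the conductor-like model of toluene the shifts in reaction energy are -1.3 kcal/mol for the 3,5-difluorophenyl member, -1.2 kcal/mol for the 4-bromophenyl member; the difference between the two changes by 0.1 kcal/mol, from +1.0 kcal/mol to +1.1 kcal/mol. In this class, where 64 pairs of 51 reactions are counted, the median sizes are 1.2 kcal/mol for the shift of a reaction energy and 0.2 kcal/mol for the change of a difference; in eight pairs out of ten the change stays at 0.7 kcal/mol or less; a lower member is named in the gas phase in 52 pairs; in the conductor-like model of toluene that member stays lower in 49, gives way in none, and the call is too close in 3; this pair is one of the pairs counted for the class. On a further pair from this class, the difference in the gas phase serves as the estimate in the conductor-like model of toluene, to within 0.7 kcal/mol eight times out of ten; in 49 of the 52 ranked pairs the lower member stays the same; a difference changes by 0.2 kcal/mol in the median, a reaction energy on its own shifts by 1.2 kcal/mol: at least twice as much; whether the continuum model is right in itself, these counts do not say. The rule, applied to this pair, misses by 0.1 kcal/mol, within the 0.7 kcal/mol allowed; the call is too close in the gas phase; in the conductor-like model of toluene the lower reaction energy belongs to the 3,5-difluorophenyl member.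

How often such an estimate holds was counted on some computed cases of the class; for further cases it may hold less often.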